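Have a look at `Cc1cc[cH:3][c:1](-[c:6]2[c:2]([F:8])cc(F)c[cH:4]2)[c:7]1Oc1ccc(S(=O)(=O)Nc2ncns2)cc1C#N`, molecule A. Start at the thiadiazole ring on the far end, follow the sulfonamide nitrogen and sulfur into a benzene ring carrying a nitrile, then cross the ether link to a benzene ring with a methyl group. C1 of that ring is bonded to C6 of a difluorobenzene ring, and C6-C1 is the bond I want you to watch. A neural network potential named OrbMol v2 supplied the energies and geometries. The thiadiazole and the nitrile ring sit well away from that bond, at the other end of the ether link. Next to the axis of molecule A, C7 bears an ether oxygen, C3 bears a hydrogen, C2 bears a fluorine and C4 bears a hydrogen. The step, each time, is the passage of two joined aromatic rings through a common plane.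

Now take `CCn1cnc2c(-c3cc[c:12](F)[c:13](-[c:14]4[cH:15]cc(S(=O)(=O)CC)c[c:16]4[O:10]CC)[cH:11]3)cnnc21`, molecule B. Begin at the ethyl group on the imidazole nitrogen, go through the imidazole fused to a pyridazine, and step from the pyridazine to a benzene ring. C13 of that ring is bonded to C14 of a second benzene ring, which carries an ethyl sulfone on its far side. Of the four atoms beside the axis of molecule B, C16 bears an ether oxygen, C15 bears a hydrogen, C12 bears a fluorine and C11 bears a hydrogen. The potential approximates ωB97M-V/def2-TZVPD.

Last comes `Cn1cc(-c2cnc3[nH][cH:17][c:22](-[c:21]4[c:18]([F:19])ccc[cH:20]4)[c:23]3c2)cn1`, molecule C. From the methyl group, walk through the pyrazole to the pyridine ring of an azaindole, then around to the pyrrole ring, where C22 is bonded to C21 of a fluorobenzene ring. Around C21-C22 of molecule C, C18 bears a fluorine, C20 bears a hydrogen, C23 belongs to a fused ring and C17 bears a hydrogen. The molecules differ in more than the groups beside the axis. How do the barriers rank across the set?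

Numbers mean gas-phase electronic energy, measured from the first minimum. Turning the difluorobenzene ring about C6-C1 takes a climb of 12.9 kcal/mol to the saddle point for molecule A. A single starting conformer stands behind each barrier. Going through the plane brings C2 of molecule A past C3 and C4 past C7. Where C2 of molecule A passes C3, F8···H3 closes to 1.98 Å at the top of the barrier. The twist of one ring against the other of molecule A is about 60° in the starting form, 9° at the top of the barrier and about 65° in the final form. The step of molecule A ends 1.7 kcal/mol above its start. A single saddle point was computed for each molecule, and others may exist.

Turning the sulfone ring about C14-C13 takes a climb of 7.2 kcal/mol to the saddle point for molecule B. At the top of the barrier C16 of molecule B faces C11 and C15 faces C12. At the top of the barrier, where C16 of molecule B meets C11, O10···H11 is down to 1.94 Å. The twist of one ring against the other of molecule B is about 50° in the starting form, 1° at the top of the barrier and about 55° in the final form. The end minus the start of molecule B is 0.2 kcal/mol, too little to call one the lower.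

The fluorobenzene ring on the azaindole turns about C21-C22 over a 1.9 kcal/mol barrier for molecule C. In the flat form of molecule C C18 lines up with C17, and C20 with C23. At the top of the barrier, where C18 of molecule C meets C17, F19···H17 is down to 2.16 Å. At the top of the barrier the twist of one ring against the other of molecule C comes to 0°; it is about 35° in the starting form and about 35° in the final form. The end minus the start of molecule C comes to 0.0 kcal/mol, and the two count as level. Ranked by rising barrier: molecule C, molecule B, molecule A.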